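In `C[C@@H:2]([OH:9])[C@@H:8](N)[CH:5]=O>>C/[CH:2]=[CH:8]/N.O=[CH:5][OH:9]`, C5-O9 forms. C8-C5 breaks, and C2-O9 breaks. In this step, as in every member of its class, a carbon-oxygen bond forms, a carbon-carbon bond breaks, a carbon-oxygen bond breaks and a carbon-carbon single bond becomes a double bond; the members are steps that start from one molecule, all from two public data sets and recomputed here. The sorting looks at the changing bonds and at which of them share an atom, at nothing beyond in the molecule; the members hold up to 10 non-hydrogen atoms. The reactant `C[C@@H:2]([OH:9])[C@@H:8](N)[CH:5]=O` is an open chain of four carbons. C2 carries a methyl group, a hydrogen and the hydroxyl oxygen O9. Its neighbour C8 carries a hydrogen and an amino group, and it is bonded to C5, the carbon of the aldehyde group, which holds a hydrogen and a double bond to its oxygen. C2 and C8 are both stereocentres as drawn. O9 and C5 are linked through C2 and C8 in the reactant; at the saddle point the reacting atoms C2, C8, C5 and O9 form a ring of four atoms. The step gives two molecules. One is `C/[CH:2]=[CH:8]/N`, in which C2-C8 rises to a double bond, with the methyl group on C2 and the amino group on C8 drawn trans across it. The other is formic acid, `O=[CH:5][OH:9]`, in which C5, parted from the chain, now bears its aldehyde oxygen and the hydroxyl group of O9. The geometries come from B3LYP-D3(BJ)/def2-SVP; the barriers, electronic energies in the gas phase, count from the minimum at the reactant end of the path. This step's barrier reads 60.2 kcal/mol at M06-2X/def2-TZVP and 57.7 kcal/mol at ωB97M-V/def2-TZVP, a move by -2.5 kcal/mol. The class's own record, 343 steps computed alike: a median move of -2.2 kcal/mol, eight of ten from -3.1 kcal/mol to -0.5 kcal/mol: this step lies inside that span. For a next step of this class computed alike, add the class's median to its barrier at M06-2X/def2-TZVP and allow 1.7 kcal/mol either way for the barrier at ωB97M-V/def2-TZVP: of the steps counted, eight of ten or more bear that out. This step's own barriers, 60.2 kcal/mol at M06-2X/def2-TZVP and 57.7 kcal/mol at ωB97M-V/def2-TZVP, differ by 2.5 kcal/mol; with the median added the sum reads 58.0 kcal/mol and misses by 0.3 kcal/mol: within the allowance. This step belongs to the 343 steps counted.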